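In the labelled reaction `C[C@@:2]1(C(F)(F)F)[CH2:9][O:6][C:1]1=O>>C[C:2](C(F)(F)F)=[CH2:9].O=[C:1]=[O:6]`, C2 carries a methyl group and a trifluoromethyl group and has no hydrogen, C9 is a methylene carbon bonded to C2 and O6, and C1 bears a carbonyl oxygen and is bonded to C2 and O6. The step drawn here, read from left to right, is a loss of carbon dioxide from a beta-lactone ([2+2] cycloreversion to an alkene). The reactant `C[C@@:2]1(C(F)(F)F)[CH2:9][O:6][C:1]1=O` holds a four-membered ring, and its drawing specifies the configuration at the ring carbon with the two substituents. The product side consists of two molecules. The alkene `[CH2:9]=[C:2](C)C(F)(F)F` contains C2 and C9, with the methyl and trifluoromethyl groups on C2 and the two hydrogens on C9 as a methylene end. Carbon dioxide, `O=[C:1]=[O:6]`, contains C1, O6 and the carbonyl oxygen, with C1 bonded to both oxygens. The C2-C1 bond breaks, and the C9-O6 bond breaks. C2-C9 rises to a double bond, and O6-C1 rises to a double bond. Both of these double bonds join atoms that are already bonded in the reactant, and no new pair of atoms is joined. C2 is a stereocentre as drawn in the reactant and is an alkene carbon with no stereocentre marked in the product. The comparison is of electronic energies in the gas phase; by reaction energy is meant the difference between the separate, relaxed molecules of the two sides; the geometries come from B3LYP-D3(BJ)/def2-SVP and stay the same at both levels. This step's reaction energy reads -13.8 kcal/mol at M06-2X/def2-TZVP and -12.4 kcal/mol at ωB97M-V/def2-TZVP: a shift of +1.4 kcal/mol. Within the class, over 172 counted steps, the shift has its median at +1.9 kcal/mol; +1.2 kcal/mol to +2.3 kcal/mol holds eight of ten; this step is among those counted and lies inside that span. As to a further step of the class, add 1.9 kcal/mol to the value at M06-2X/def2-TZVP, and the result estimates that step's reaction energy at ωB97M-V/def2-TZVP, with a margin of 0.7 kcal/mol (how far that span reaches from its median); the margin tells how well the one level can stand in for the other in this class, not how accurate either is. This step by the rule: -13.8 kcal/mol plus 1.9 kcal/mol comes to -11.9 kcal/mol, against -12.4 kcal/mol at ωB97M-V/def2-TZVP; the difference, 0.5 kcal/mol, is inside the margin.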